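Start with the bonds, and keep the labels in view. In `[N+:9](=[CH2:4])=[CH:7][N:8]([CH2-:2])[CH3:6]` the methyl carbon C6 hangs on N8, and the methylene carbon C4 stands at the other end of the chain, on N9. To reach `[N:9](/[CH2:4][CH3:6])=[CH:7]/[N:8]=[CH2:2]`, C4-C6 forms and C6-N8 breaks. What does that amount to? A methyl group leaves one nitrogen and ends up on a carbon, where it becomes the end of an ethyl group on N9. The drawing changes around it too. C2-N8 rises to a double bond, and C4-N9 drops to a single bond. The formal charges on N9 and C2 are gone in the product. The whole step is `[N+:9](=[CH2:4])=[CH:7][N:8]([CH2-:2])[CH3:6]>>[N:9](/[CH2:4][CH3:6])=[CH:7]/[N:8]=[CH2:2]`.

Now you need an energy, and an energy always belongs to some level. Here is the convention for what comes next: the level is B3LYP-D3(BJ)/def2-SVP in the gas phase and the energies are given in electronic energy, unless something else is named; a barrier is counted from the minimum at the reactant end of the path.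

The saddle point and the minima on both sides of it were optimised once, at the level just named. Every other level is a single point on those structures. Two questions stay open. How high is the barrier for this methyl shift at each level? And how far does the number differ from one level to the other?

Take the barriers in turn: with the saddle point and the minima on both sides kept as optimised at B3LYP-D3(BJ)/def2-SVP, the barrier in electronic energy above the minimum at the reactant end of the path in the gas phase comes to 40.6 kcal/mol at B3LYP-D3(BJ)/def2-SVP, 41.4 kcal/mol at B3LYP/def2-SVP and 40.0 kcal/mol at ωB97M-V/def2-TZVP.

What about the reaction energies? The geometry's own level yields a -35.9 kcal/mol reaction energy in electronic energy between the minima at the two ends of the path at B3LYP-D3(BJ)/def2-SVP in the gas phase. With the dispersion term left out, you get a -37.2 kcal/mol reaction energy in electronic energy between the minima at the two ends of the path at B3LYP/def2-SVP//B3LYP-D3(BJ)/def2-SVP in the gas phase. The third level returns a -46.1 kcal/mol reaction energy in electronic energy between the minima at the two ends of the path at ωB97M-V/def2-TZVP//B3LYP-D3(BJ)/def2-SVP in the gas phase.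

Now the shifts in the barrier, in the same order. What does the dispersion term do here? The answer is that at B3LYP-D3(BJ)/def2-SVP, in electronic energy, the D3(BJ) dispersion term moves the barrier, counted from the minimum at the reactant end of the path, by 0.8 kcal/mol, which counts as about the same. And the third level? For this one saddle point, set against B3LYP-D3(BJ)/def2-SVP, ωB97M-V/def2-TZVP//B3LYP-D3(BJ)/def2-SVP moves the barrier, counted from the minimum at the reactant end of the path, by 0.6 kcal/mol, which counts as about the same, both in electronic energy in the gas phase.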